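The forecaster could see the structures, the bonds that change, the level and the medium. The forecaster could see no number of the calculation.

What is drawn? The reaction is `C([N:1]1CCC(CC1)C)C/N=C1/[C@@]2(CC[C@H](C1)C2(C)C)C.C(=O)([CH2:6][Cl:4])NC>>CNC(=O)[CH2:6][N@+:1]1(CC/N=C2\C[C@H]3CC[C@]2(C)C3(C)C)CC[C@@H](C)CC1.[Cl-:4]`. The drawing shows a halide displacement at carbon by a tertiary amine. In the substrate, N1 is the nitrogen of a six-membered ring that bears a methyl group. Its third substituent is a two-carbon chain to a second nitrogen, and that nitrogen is double-bonded to a bridged carbon cage. In the chloroacetamide, C6 carries Cl4 and the carbonyl carbon of an amide. N1-C6 forms and C6-Cl4 breaks. In the product, N1 carries four carbon substituents and a formal positive charge, and Cl4 stands alone as chloride.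

What should the barrier be? The forecaster reasoned that two neutral partners would give an ammonium cation and a chloride anion. It argued that only the partners themselves would stabilise that separation of charge, which should make the barrier costly. It reasoned that the amide carbonyl would make C6 more electrophilic and would lower the barrier. The forecaster expected the amide hydrogen to turn towards the departing chloride and to hold it. The large amine substituent should help to disperse the positive charge. The forecaster judged that the three alkyl substituents on N1 would matter only moderately at a methylene carbon. Drawing the partners into the ordered transition state should add some further cost.

What should the two lengths be? The forecaster expected the carbon-chlorine bond to be well stretched. It reasoned that N1-C6 should be fairly short, since the transition state would need considerable bond formation to pay for the ionisation.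

How high is the barrier in the calculation? Coordinates and energies were computed with OrbMol v2 (a neural network potential). The scale is gas-phase free energy (1 atm, 298 K, low modes treated after Grimme), from the two partners' complex, save where noted. The calculation finds a 27.6 kcal/mol barrier. The blind forecast of 23.0 kcal/mol for the barrier came out 4.6 kcal/mol too low. One starting conformer stands behind the barrier.

What has happened to charge between the two partners at the saddle point? Wiberg bond orders and charges were taken from GFN2-xTB. The substrate has given up charge at the transition state, and the chloroacetamide has taken up charge at the transition state.

Now the forming bond. The product has N1-C6 measuring 1.51 Å in the path's last minimum. At the saddle point, the computation shows N1-C6 with a bond order of 0.34 at the saddle and an N1-C6 distance of 2.08 Å in the transition structure. The guess of 1.98 Å for N1-C6 turned out 0.10 Å too short.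

Now the breaking bond. The reactant has C6-Cl4 at 1.79 Å at the reactant end of the path. At the saddle point, the computed structure shows C6-Cl4 with a bond order of 0.52 in the transition state and a C6-Cl4 distance of 2.29 Å in the transition state. The forecast of 2.32 Å for C6-Cl4 ended up 0.03 Å too long. The potential imitates ωB97M-V in def2-TZVPD.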